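In the reaction as drawn, `N#C[C:8]1=[C:6](c2cccc(F)c2)[O:7][C:10](=[O:5])[C:1]1=[O:4]>>N#C[C:8]([C:6](c1cccc(F)c1)=[O:7])=[C:1]=[O:4].[C-:10]#[O+:5]`, a cyano group sits on C8 and a meta-fluorophenyl group sits on C6, and these two carbons are the ends of the ring double bond. As drawn, from left to right, this step is a loss of carbon monoxide from a furan-2,3-dione to an alpha-oxoketene.

The starting molecule, `N#C[C:8]1=[C:6](c2cccc(F)c2)[O:7][C:10](=[O:5])[C:1]1=[O:4]`, is a five-membered ring of four carbons and one oxygen. O7 is the ring oxygen. C10 is a ring carbonyl carbon that carries O5 and stands between O7 and C1. C1 is another ring carbonyl carbon, carrying O4 and bonded to C8.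

Two bonds break: O7-C10 and C10-C1. Both of them are bonds to C10, and with them gone, C10 and O5 stand as a separate molecule, carbon monoxide, `[C-:10]#[O+:5]`. C10-O5 is a double bond in the ring and is drawn as a triple bond in this small molecule, with a formal negative charge on C10 and a formal positive charge on O5. No bond forms between atoms that were apart in the starting molecule.

The other product, `N#C[C:8](=[C:1]=[O:4])[C:6](=[O:7])c1cccc(F)c1`, is an open chain. O7-C6 rises to a double bond, which makes C6 the carbon of an aryl ketone. C8-C6 drops to a single bond. C1-C8 rises to a double bond, and C8, C1 and O4 make up the ketene unit.

The level is B3LYP-D3(BJ)/def2-SVP in the gas phase, for geometries and harmonic frequencies too; each reaction energy is the difference between the separate, relaxed molecules of the two sides: what the product side has, less what the reactant side has; in this class one molecule becomes two; free energies are for ideal gases at 298.15 K, each species at 1 atm. For this step the calculation gives a reaction energy of 26.5 kcal/mol in electronic energy and of 10.7 kcal/mol in free energy: its correction is -15.8 kcal/mol. -13.2 kcal/mol is the entropy term by itself: splitting one molecule into two trades vibration for translation and rotation; beside the entropy term stands -2.6 kcal/mol of zero-point energy and thermal enthalpy. Over all 8,144 computed steps in which one molecule becomes two, whatever their class, none larger than 24 non-hydrogen atoms, -15.1 kcal/mol is the median correction, and from -17.1 kcal/mol to -13.3 kcal/mol lie four in five; without a class to go by, the estimate is the electronic reaction energy less 15.1 kcal/mol, give or take 2.0 kcal/mol. That margin comes from the steps counted, most of which lose a small molecule, and does not hold for every class: many steps that split a molecule take off about 18 kcal/mol. In this one class 350 steps are counted: median correction -15.7 kcal/mol, four fifths of them between -16.2 kcal/mol and -14.9 kcal/mol; the step told here stands inside that range. The finer rule puts the reaction energy in free energy of a further step of the class at its electronic reaction energy less 15.7 kcal/mol, margin 0.8 kcal/mol (how far that range reaches from its median); both margins are on the correction between the two kinds of energy, neither on the level's own error. On this step the coarser rule gives 11.4 kcal/mol against 10.7 kcal/mol computed: 0.7 kcal/mol apart, inside the coarser rule's margin of 2.0 kcal/mol. The class's rule, worked likewise: 26.5 kcal/mol less 15.7 kcal/mol gives 10.8 kcal/mol, 0.1 kcal/mol from the computed 10.7 kcal/mol, inside the class's margin of 0.8 kcal/mol; the nearer estimate is the class's. With the geometries unchanged, a better level, ωB97M-V/def2-TZVP, gives this step an electronic reaction energy of +16.7 kcal/mol.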